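What has to happen to the bonds? In `C[N:5](O)[CH2:4][O:8][CH3:2]` the methyl carbon C2 hangs on O8, and O8 is joined through the methylene carbon C4 to N5. The products are `[O:8]=[CH2:4]` and `C[N:5](O)[CH3:2]`. So C2-N5 forms, C2-O8 breaks and C4-N5 breaks, while C4-O8 rises to a double bond. The methyl group changes its partner from oxygen to nitrogen, and the methylene carbon leaves with the oxygen.

What shape does the saddle point take? The four reacting atoms C2, O8, C4 and N5 form a ring of four atoms at the transition state. The saddle point and the minima on both sides of it were optimised at B3LYP-D3(BJ)/def2-SVP in the gas phase.

Two questions are open. How high is the barrier of this methyl shift? And how far does the number depend on the level that is asked for it, when the structures are kept?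

A convention comes before any energy: what follows is electronic energy at B3LYP-D3(BJ)/def2-SVP in the gas phase wherever nothing else is named, with each barrier counted from the minimum at the reactant end of the path.

For the height, the optimised structures yield a barrier in electronic energy above the minimum at the reactant end of the path at B3LYP-D3(BJ)/def2-SVP in the gas phase that comes to 66.4 kcal/mol. What does a single point at another level say of the same climb? One of them returns a barrier in electronic energy above the minimum at the reactant end of the path at M06-2X/def2-TZVP//B3LYP-D3(BJ)/def2-SVP in the gas phase that comes to 73.6 kcal/mol. The other single point has a barrier in electronic energy above the minimum at the reactant end of the path at ωB97M-V/def2-TZVP//B3LYP-D3(BJ)/def2-SVP in the gas phase that comes to 70.0 kcal/mol.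

Where do the products lie against the reactant? The geometry's own level finds a reaction energy of 3.0 kcal/mol in electronic energy between the minima at the two ends of the path at B3LYP-D3(BJ)/def2-SVP in the gas phase. Next stands a reaction energy of 8.1 kcal/mol in electronic energy between the minima at the two ends of the path at M06-2X/def2-TZVP//B3LYP-D3(BJ)/def2-SVP in the gas phase. The remaining entry is a reaction energy of 6.4 kcal/mol in electronic energy between the minima at the two ends of the path at ωB97M-V/def2-TZVP//B3LYP-D3(BJ)/def2-SVP in the gas phase.

What are the shifts of the barrier against the geometry's own level? In the calculation, going from B3LYP-D3(BJ)/def2-SVP to M06-2X/def2-TZVP//B3LYP-D3(BJ)/def2-SVP, in electronic energy in the gas phase, raises the barrier, counted from the minimum at the reactant end of the path, by 7.3 kcal/mol. Likewise, going from B3LYP-D3(BJ)/def2-SVP to ωB97M-V/def2-TZVP//B3LYP-D3(BJ)/def2-SVP, in electronic energy in the gas phase, raises the barrier, counted from the minimum at the reactant end of the path, by 3.7 kcal/mol.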